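`C[n:12]1c[cH:10][cH:11][cH:13]1>>C[N:12]1C=[C-:10][CH2:11][CH+:13]1` and `C[C:2]1=[C:1](N)C[C@@H:4](C)[C:6]1=O>>C[C:2](=[C:6]=O)[C@@:1]1(N)C[C@H:4]1C` are, as drawn from left to right, the first reaction and the second reaction. Of the hydrogen shift around the methylated pyrrole ring and the contraction of the amino cyclopentenone to a cyclopropyl ketene, which has the higher barrier in electronic energy, which in free energy, and what becomes of the gap between them on the way?

The reactant of the first reaction, `C[n:12]1c[cH:10][cH:11][cH:13]1`, is a pyrrole whose ring nitrogen N12 bears a methyl group. The ring has five members: N12, its two carbon neighbours, one of them C13, and the two carbons opposite the nitrogen, C10 and C11, which are bonded to each other. Each of the four ring carbons carries one hydrogen, and the one on C10 is H10. What happens is a shift of H10 to the adjacent carbon: C10-H10 breaks and C11-H10 forms. In the product `C[N:12]1C=[C-:10][CH2:11][CH+:13]1` C11 has become a methylene carbon with two hydrogens, C10 is left with none and is drawn with a formal negative charge, and C13, between C11 and N12, is drawn with a formal positive charge. The double bond from C10 to the unlabelled ring carbon is the one multiple bond that the drawing keeps. The ring itself stays closed, the methyl group is untouched, and every atom of the reactant is found again in the one product.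

The reactant of the second reaction, `C[C:2]1=[C:1](N)C[C@@H:4](C)[C:6]1=O`, is a cyclopentenone. Its five-membered ring runs from the carbonyl carbon C6 to C2, which bears a methyl group, across a double bond to C1, which bears an amino group, on through an unlabelled methylene carbon to the stereocentre C4 with its own methyl group, and back to C6. C4-C6 breaks, which opens the five-membered ring next to the carbonyl group, and C4-C1 forms, which closes a three-membered ring of C1, the methylene carbon and C4. C1-C2 drops to a single bond and C6-C2 rises to a double bond. The product `C[C:2](=[C:6]=O)[C@@:1]1(N)C[C@H:4]1C` holds two things absent at the start: a cyclopropane, with the amino group on C1 and the methyl group on C4, and a ketene, in which C2 is doubly bonded to C6 and C6 to its oxygen. The atoms C1, C2, C6 and C4, whose bonds change, form a ring of four atoms at the saddle point.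

Read side by side, the drawings share several features. Each reactant is a five-membered ring that has a nitrogen in it or on it and at least one methyl group; each reaction has one bond that forms and one that breaks; each keeps every atom in one molecule. They part in much else. The pyrrole ring stays closed while one hydrogen moves between neighbours and formal charges appear; the cyclopentenone ring is cut and its carbon skeleton rebuilt, the drawing stays free of formal charges, and an oxygen atom and marked stereocentres are present. On the point of hydrogen among the changing bonds, one or more of the bonds that form or break in the first reaction end at a hydrogen atom, in the second reaction none does; both start from one molecule and end as one.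

All barriers here stand at ωB97M-V/def2-TZVP on geometries from B3LYP-D3(BJ)/def2-SVP in the gas phase; each barrier is counted from the minimum at the reactant end of the path. A frequency calculation at B3LYP-D3(BJ)/def2-SVP gives the zero-point and thermal terms; the temperature is 298.15 K. From electronic energy to free energy, the first reaction's barrier in kcal/mol reads 81.8 (electronic energy), 78.4 (zero-point energy added), 78.3 (enthalpy), 78.8 (free energy, harmonic, 1 atm), 78.5 (free energy, low modes after Grimme, 1 M). The second reaction's barrier in kcal/mol: electronic energy 79.4; with zero-point energy 77.0; enthalpy 76.9; free energy (harmonic, 1 atm) 78.0; free energy (low modes after Grimme, 1 M) 77.4. From 1 atm to 1 M neither free-energy barrier moves: in each reaction one species becomes one saddle point. Apart from the standard state, the last step moves the first reaction's barrier by about -0.2 and the second's by about -0.6 kcal/mol: the low modes' treatment after Grimme.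

For the hydrogen shift set against the ring contraction, in electronic energy the first reaction's barrier is the higher by 2.4 kcal/mol, in free energy (low modes after Grimme, 1 M) by 1.1 kcal/mol: the gap has shrunk by 1.3 kcal/mol. With H10 on the move in the pyrrole and a carbon skeleton reshaped in the cyclopentenone, zero-point energy shifts the first reaction's barrier by -3.4 and the second reaction's by -2.4 kcal/mol; 1.0 kcal/mol lies between the two steps, and the lower one is the first reaction's. Counted off the drawings, the pyrrole has seven bonds to hydrogen, three in the methyl group and four on the ring, and the cyclopentenone eleven: six in two methyl groups, two on nitrogen, two in the methylene group and one on the stereocentre. In the calculation, above 2,500 cm-1 the first reaction has seven modes in the reactant and six at the saddle point, the second eleven and eleven; in both the first count equals the number of bonds to hydrogen atoms. C10-H10 is the bond to hydrogen that breaks, and the computed frequencies show that the modes above 2,500 cm-1 move the first reaction's barrier by -4.7 and the second's by 0.0 kcal/mol: the first reaction's part is the lower by 4.7 kcal/mol; all other modes together move the first's by +1.3 and the second's by -2.4 kcal/mol. As in 79 of 100 pairs of this kind, the reaction with a hydrogen among the atoms whose bonds form or break has the lower zero-point step. The modes above 2,500 cm-1 are the stretches of the bonds to hydrogen; in the first reaction the hydrogen whose bond breaks has no such stretch at the saddle point, and that stretch's zero-point energy comes off the barrier. Regarding shifts of a hydrogen between carbons at large, -3.4 kcal/mol is the first reaction's zero-point step; the 830 reactions from one molecule, where a hydrogen goes from carbon to carbon, have a median of -3.7, with the first tenth at -5.2 and the last at -2.7 kcal/mol: it lies between the two tenths. Skeletal changes through four reacting atoms give the other yardstick: the second reaction's zero-point step, -2.4 kcal/mol, lies between the first and the last tenth of the 2,894 reactions from one molecule with no hydrogen among the atoms whose bonds form or break, whose changing bonds close a ring of four: median -1.9, first and last tenth -3.3 and -0.8 kcal/mol.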